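`CC[N:7]=[N+:4]=[N-:3].CCOC(=O)C[C:6]#[CH:1]>>CCOC(=O)C[c:6]1[n:7](CC)[n:4][n:3][cH:1]1` and `CC[N:7]=[N+:4]=[N-:3].COC(=O)CC[C:6]#[CH:1]>>CC[n:7]1[n:4][n:3][cH:1][c:6]1CCC(=O)OC`.

The pair shown is made of two reactions of a single class: each time, from left to right as drawn, a 1,3-dipolar cycloaddition of an azide to an alkyne.

One change separates the two drawings: the group on the methylene carbon attached to C6 is an ethoxycarbonyl group in the ethoxycarbonyl member and a (methoxycarbonyl)methyl group in the (methoxycarbonyl)methyl member. On the left-hand side of each reaction stand ethyl azide, with its ethyl group on N7 of the chain N7, N4, N3, and a terminal alkyne whose triple bond joins C6 to C1, with hydrogen on C1. On the right-hand side stands one molecule, a five-membered ring of three nitrogens and two carbons. In both reactions the right-hand side has two bonds that the left-hand side lacks: N7-C6 and N3-C1, which close the ring. Gone are the triple bond between C6 and C1 and the open azide chain, whose three nitrogens are now neighbouring ring atoms. The changed group sits one atom removed from C6 on each side: the methylene carbon stands between it and C6, in the alkyne as in the ring, where C6 is bonded to the ethyl-bearing N7.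

Two reaction energies within 1.0 kcal/mol of each other are too close to call; otherwise the more negative one is named as the lower; the structures of reactants and products were optimised once, at B3LYP-D3(BJ)/def2-SVP, and their harmonic frequencies come from that level too; both reaction energies are defined alike: the difference between the separate, relaxed molecules of the two sides, with the left-hand side subtracted; what is compared throughout is the reaction energy at B3LYP-D3(BJ)/def2-SVP in the gas phase; free energy is meant at 298.15 K, with each molecule as an ideal gas at 1 atm; where two molecules become one, the free motion of two is traded for vibration in one, and the entropy so lost puts the reaction energy in free energy above the electronic one.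

For the reaction energy in electronic energy the calculation returns -78.1 kcal/mol for the ethoxycarbonyl member and -77.2 kcal/mol for the (methoxycarbonyl)methyl member; with a difference of 0.9 kcal/mol no lower member is named.

The ethoxycarbonyl member has a reaction energy of -58.7 kcal/mol in free energy, the (methoxycarbonyl)methyl member one of -57.6 kcal/mol: a difference of 1.1 kcal/mol, and the ethoxycarbonyl member lies lower.

Run the (methoxycarbonyl)methyl member's reaction forwards and the ethoxycarbonyl member's backwards, on paper: the energy of that exchange is the (methoxycarbonyl)methyl member's reaction energy less the ethoxycarbonyl member's.

The step from electronic energy to free energy changes the reaction energy of the ethoxycarbonyl member by +19.4 kcal/mol and that of the (methoxycarbonyl)methyl member by +19.6 kcal/mol; the difference between the two changes by 0.2 kcal/mol, from +0.9 kcal/mol to +1.1 kcal/mol.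

For 420 counted pairs from 327 reactions of the class, this change of the kind of energy shifts a reaction energy by 18.2 kcal/mol and the difference within a pair by 0.4 kcal/mol, median sizes; in eight pairs out of ten the difference changes by at most 0.8 kcal/mol; a lower member is named in electronic energy in 264 pairs; in free energy that member stays lower in 225, gives way in none, and the call is too close in 39; this pair is one of the pairs counted for the class.

For a pair of the class that was not counted, estimate the difference in free energy by the one in electronic energy; eight times out of ten the two lie within 0.8 kcal/mol; of the 264 ranked pairs the ranking survives in 225; a difference changes by 0.4 kcal/mol in the median, a reaction energy on its own shifts by 18.2 kcal/mol: at least twice as much; whether the harmonic treatment is right in itself, these counts do not say.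

This pair: a change of 0.2 kcal/mol in the difference, within the 0.8 kcal/mol that covers eight pairs in ten; the call is too close in electronic energy; in free energy the lower reaction energy belongs to the ethoxycarbonyl member.

How often such an estimate holds was counted on some computed cases of the class; for further cases it may hold less often.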